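`N#C[C:2]1=[C:5](C#N)[C@H:8]2[CH2:1][CH2:7][C@@H:11]1[CH:6]=[C:9]2c1cccc(Cl)c1`

Two cyano groups sit on the neighbouring alkene carbons C2 and C5, and a meta-chlorophenyl group sits on the alkene carbon C9, whose partner C6 carries one hydrogen, in the reaction `N#C[C:2]1=[C:5](C#N)[C@H:8]2[CH2:1][CH2:7][C@@H:11]1[CH:6]=[C:9]2c1cccc(Cl)c1>>N#C[c:2]1[c:5](C#N)[cH:8][c:9](-c2cccc(Cl)c2)[cH:6][cH:11]1.[CH2:1]=[CH2:7]`. The step drawn here, read from left to right, is a retro-Diels-Alder loss of an alkene from a bicyclooctadiene to an arene. The reactant `N#C[C:5]1=[C:2](C#N)[C@H:11]2[CH:6]=[C:9](c3cccc(Cl)c3)[C@@H:8]1[CH2:1][CH2:7]2` is a bicyclic compound with two bridgehead carbons, C8 and C11, each bearing one hydrogen. Three two-carbon bridges join these bridgeheads: C5 and C2, linked by a double bond; C9 and C6, linked by a double bond; and the saturated bridge of the methylene carbons C1 and C7. C8 is bonded to C5, C9 and C1, while C11 is bonded to C2, C6 and C7. Any two of the bridges make a six-membered ring with the bridgeheads. Two bonds break: C8-C1 and C11-C7, the links of the saturated bridge to its bridgeheads. C7-C1 rises to a double bond, and C1 and C7 leave as ethene, `C=C`. The other six ring carbons make up the new benzene ring of `N#C[c:2]1[cH:11][cH:6][c:9](-c2cccc(Cl)c2)[cH:8][c:5]1C#N`, in which C8-C5, C8-C9, C2-C11 and C11-C6 gain double-bond character, and C5-C2 and C6-C9, drawn as double bonds in the reactant, become bonds of the new ring. In that ring C2 and C5 bear the cyano groups, C9 bears the meta-chlorophenyl group and stands para to C2, and C6, C8 and C11 each bear one hydrogen. No bond of the chlorophenyl ring or of either cyano group changes. Both barriers are electronic energies in the gas phase, counted from the reactant at its lowest located minimum, on geometries from B3LYP-D3(BJ)/def2-SVP. +3.1 kcal/mol: by so much this step's barrier moves from M06-2X/def2-TZVP, 33.6 kcal/mol, to ωB97M-V/def2-TZVP, 36.7 kcal/mol. Among the 112 steps of its class computed alike the median move is +3.2 kcal/mol; between +2.9 kcal/mol and +3.5 kcal/mol lie eight of ten: this step lies inside that span. Add the class's median to a barrier at M06-2X/def2-TZVP: in eight of ten or more of these steps the sum lay within 0.3 kcal/mol of the barrier at ωB97M-V/def2-TZVP; on a next step of the class allow for as much. This step's own sum, 36.8 kcal/mol, misses its barrier at ωB97M-V/def2-TZVP by 0.1 kcal/mol: within the allowance; taken as it is, the barrier at M06-2X/def2-TZVP misses that at ωB97M-V/def2-TZVP by 3.1 kcal/mol; this step is one of the 112 steps counted.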